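`C[N:9]=[N+:1]=[N-:4].C/[CH:2]=[CH:5]\[N+](=O)[O-]>>C[N:9]1[N:1]=[N:4][C@H:5]([N+](=O)[O-])[C@@H:2]1C`

`C=CC[N:9]=[N+:1]=[N-:4].C/[CH:2]=[CH:5]\[N+](=O)[O-]>>C=CC[N:9]1[N:1]=[N:4][C@@H:5]([N+](=O)[O-])[C@H:2]1C`

As drawn, from left to right, either reaction is a 1,3-dipolar cycloaddition of an azide to an alkene.

The single change between the two structures lies on N9: the methyl member carries a methyl group there, and the allyl member carries an allyl group, bonded to N9 through its methylene carbon and ending in a carbon-carbon double bond that stays intact as drawn. N9 is itself a reacting atom, and the changed group stands directly on it. In each member the azide is a chain of three nitrogen atoms, N9, N1 and N4, drawn with a formal positive charge on the middle atom N1 and a formal negative charge on the terminal atom N4. The partner is the same molecule in both members: an alkene with the double bond C2-C5, a methyl group on C2 and a nitro group on C5. Two bonds form, N9-C2 and N4-C5, and no bond breaks as drawn. C2-C5 drops to a single bond. Each product is a neutral five-membered triazoline ring of N9, N1, N4, C5 and C2. In that ring N9 is singly bonded to N1 and keeps its methyl or allyl group, while N1 and N4 are drawn with a double bond between them. The ring carbons C2 and C5 keep the methyl and nitro groups respectively.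

For either member a barrier is the height above the separated molecules; all barriers here come from one level, B3LYP-D3(BJ)/def2-SVP, in the gas phase; both kinds of energy are computed on one set of geometries, optimised at B3LYP-D3(BJ)/def2-SVP, with the harmonic frequencies from there; a gap is called only where it is larger than 1.0 kcal/mol; for the free energies every molecule counts as an ideal gas at 1 atm and 298.15 K; at the saddle point the two molecules move as one: of two molecules' translation and rotation only one molecule's is left, and the free energy counts that loss where the electronic energy does not.

For the methyl member the barrier in electronic energy is 11.6 kcal/mol, for the allyl member it is 9.5 kcal/mol; the gap is 2.1 kcal/mol, and the lower barrier is the allyl member's.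

In free energy the barrier is 26.3 kcal/mol for the methyl member and 25.2 kcal/mol for the allyl member; between the two lies a gap of 1.1 kcal/mol, the allyl member being the lower.

The barriers move by +14.7 kcal/mol for the methyl member and by +15.7 kcal/mol for the allyl member between electronic energy and free energy; the allyl member's barrier less the methyl member's makes a gap of -2.1 kcal/mol before the change and of -1.1 kcal/mol after, a move of 1.0 kcal/mol.

Taking the counted pairs of the class together, 490 pairs of 505 reactions, a single barrier moves by a median of 13.8 kcal/mol, the gap of a pair by a median of 0.5 kcal/mol, signs left aside; eight of ten gaps stay within 1.0 kcal/mol; 278 of the pairs have a gap that is called in electronic energy: in free energy the order is kept in 222 of these, turned round in none and too close to call in 56; the count takes in this pair too.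

With a further pair of the class in view, the gap in electronic energy carries over to free energy as it is, within 1.0 kcal/mol in eight cases of ten; a barrier by itself moves by 13.8 kcal/mol in the median, at least twice as far as a gap (0.5 kcal/mol); these numbers leave aside how near the harmonic treatment comes to the truth.

Worked on this pair: a move of 1.0 kcal/mol, within the allowance of 1.0 kcal/mol; and the order stands: the lower barrier is the allyl member's in electronic energy and in free energy.

How often such an estimate holds was counted on some computed cases of the class; for further cases it may hold less often.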